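Look at the groups around the reacting atoms in `c1cc([C:8](c2ccoc2)=[O+:7][O-:9])co1.C[NH:1]C>>C[N:1](C)[C:8](c1ccoc1)(c1ccoc1)[O:7][OH:9]`. C8 carries two furan rings and a double bond to O7. O7 is bonded in turn to O9, with a formal positive charge on O7 and a formal negative charge on O9. N1 carries two methyl groups and H1.

As drawn, from left to right, this step is an addition of an N-H bond across a carbonyl oxide. Partner A is `[O-:9][O+:7]=[C:8](c1ccoc1)c1ccoc1`, which bears O7, C8 and O9, and partner B is `C[NH:1]C`, which bears N1 and H1.

What has to change? C8-N1 forms, O9-H1 forms and N1-H1 breaks, while C8-O7 drops to a single bond. So C8 ends up bearing N1, O7 and both furan rings, and H1 ends up on O9. Three questions are open now. What does the saddle point look like? Which partner gives electrons? How high is the climb?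

Start with the geometry. The optimised saddle point has C8-N1 at 1.99 Å and O9-H1 at 1.71 Å and N1-H1 at 1.06 Å at the transition state. For scale, take the ends of the path: N1-H1 at 1.02 Å at the reactant end of the path, then C8-N1 at 1.48 Å at the product end of the path and O9-H1 at 0.99 Å.

Charges are IAO charges and bond orders are Wiberg bond orders in the IAO basis, at B3LYP-D3(BJ)/def2-SVP. How far has each bond come? C8-N1 has made 41% of its change in bond order at the transition state, and O9-H1 has made 16% of its change in bond order. N1-H1 has made 17% of its change in bond order, and along the path O9-H1 and N1-H1 change together. On average the three forming and breaking bonds stand at 25% of their change in bond order at the transition state, and the saddle point is early. And the path as a whole? The path has a single stage.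

Which partner gives electrons at that point? Partner B has given up 0.29 e of charge at the transition state, and partner A has taken up 0.29 e of charge at the transition state.

Now you can turn to the energies. The setting, unless another is named: electronic energy with zero-point energy, ωB97M-V/def2-TZVP//B3LYP-D3(BJ)/def2-SVP, the gas phase, with a barrier measured from the complex of the two partners. What does it cost to bend each partner into shape? In the calculation, the electronic distortion energy of partner B at B3LYP-D3(BJ)/def2-SVP in the gas phase, 2.3 kcal/mol, is smaller than that of partner A, 19.1 kcal/mol. Set beside these costs, you have an electronic interaction energy of -28.7 kcal/mol between the two distorted partners at the transition state at B3LYP-D3(BJ)/def2-SVP in the gas phase.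

So how high is the climb? The calculation gives a barrier that comes to 2.6 kcal/mol in electronic energy with zero-point energy above the complex of the two partners at ωB97M-V/def2-TZVP//B3LYP-D3(BJ)/def2-SVP in the gas phase.

And where does the step end? The calculation finds a -25.6 kcal/mol reaction energy in electronic energy with zero-point energy between the minima at the two ends of the path at ωB97M-V/def2-TZVP//B3LYP-D3(BJ)/def2-SVP in the gas phase.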